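Read as drawn, the reaction `C/[N:8]=[N+:3](\C)[N-:2]c1ccccc1.CS[C:6]#[CH:4]>>CS[C:6]1=[CH:4][N:8](C)[N:3](C)[N:2]1c1ccccc1` puts a methyl group on N8, a second methyl group on N3 and a phenyl group on N2; in the other partner, a methylthio group stands on C6 and a hydrogen on C4. The step drawn here, read from left to right, is a 1,3-dipolar cycloaddition of an azimine to an alkyne.

The azimine `C/[N:8]=[N+:3](\C)[N-:2]c1ccccc1` is an open chain of three nitrogen atoms, N8, N3 and N2. N8 is joined to N3 by a double bond, N3 carries the formal positive charge and N2 the formal negative charge. The alkyne `[CH:4]#[C:6]SC` has its triple bond between C6 and C4. Sulfur is bonded directly to C6 and carries a methyl group of its own, while C4 is the terminal carbon, with hydrogen as its single substituent.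

The ends of the nitrogen chain are N8 and N2, and the ends of the triple bond are C4 and C6. Two new bonds join them: N8-C4 forms between the methyl-bearing end of the chain and the hydrogen-bearing carbon, and N2-C6 forms between the phenyl-bearing end and the sulfur-bearing carbon. N8-N3 drops to a single bond, and C4-C6 drops to a double bond. N3-N2 is drawn as a single bond on both sides of the arrow.

In the product `CS[C:6]1=[CH:4][N:8](C)[N:3](C)[N:2]1c1ccccc1`, a new five-membered ring contains N8, N3, N2, C6 and C4, and no atom carries a formal charge. Each of the three nitrogens now bears three single bonds, with its methyl or phenyl group still in place; C6 keeps its sulfur and C4 its hydrogen.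

The geometries come from B3LYP-D3(BJ)/def2-SVP; the barriers, electronic energies in the gas phase, count from the separated molecules. At B3LYP-D3(BJ)/def2-SVP this step's barrier is 5.7 kcal/mol, at B3LYP-D3(BJ)/def2-TZVP 10.2 kcal/mol: a move by +4.5 kcal/mol. Eight of ten of the 255 steps of its class computed alike show a move between +3.7 kcal/mol and +6.3 kcal/mol, with a median of +5.2 kcal/mol: this step lies inside that span. For a next step of this class computed alike: add the class's median to the barrier at B3LYP-D3(BJ)/def2-SVP and allow for 1.5 kcal/mol: so near the sum came to the barrier at B3LYP-D3(BJ)/def2-TZVP in eight of ten or more of these steps. For this step the sum is 10.9 kcal/mol and the barrier at B3LYP-D3(BJ)/def2-TZVP 10.2 kcal/mol: 0.7 kcal/mol apart, within the allowance.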